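Question: what does "the barrier" of this step amount to, once its starting point, level and medium are named?

The step as drawn is `CC[C:8]#[N+:7][CH2-:9].CN(C)[C:4]#[N:3]>>CC[C:8]1=[N:7][CH2:9][N:3]=[C:4]1N(C)C`. On the left, C8 carries an ethyl group and stands next to N7, which bears the positive charge. On the other side of N7 stands C9, a methylene end with the negative charge. In the partner, C4 carries the dimethylamino group and is triply bound to N3. Two new bonds appear on the right, C8-C4 and C9-N3. C4-N3 and C8-N7, both triple bonds on the left, are drawn as double bonds in the product. The product as drawn holds a five-membered ring.

As drawn, from left to right, this step is a 1,3-dipolar cycloaddition of a nitrile ylide to a nitrile.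

How high does the saddle point between these two ends lie? From which starting point is that height counted? How far does the number move with the level and with the medium?

The level is ωB97M-V/def2-TZVP//B3LYP-D3(BJ)/def2-SVP in the gas phase and the energies are given in electronic energy, unless something else is named; a barrier is counted from the separated molecules. For this step the calculation finds a barrier in electronic energy above the separated molecules at ωB97M-V/def2-TZVP//B3LYP-D3(BJ)/def2-SVP in the gas phase that comes to 7.7 kcal/mol.

The two partners also form a complex at the reactant end of the path, and this minimum is a second starting point. The same saddle point then carries a barrier in electronic energy above the complex of the two partners at ωB97M-V/def2-TZVP//B3LYP-D3(BJ)/def2-SVP in the gas phase that comes to 13.3 kcal/mol. How far apart do the two zeros lie? Counted from the complex of the two partners the barrier in electronic energy at B3LYP-D3(BJ)/def2-SVP in the gas phase is 7.8 kcal/mol higher than counted from the separated molecules. One caution: in a basis of this size each partner borrows the other's basis functions once the two are close, which lowers the complex and the transition state by a few kcal/mol against the separated molecules (basis-set superposition).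

Now the structures stay fixed and only the method of the energy is exchanged. With the saddle point and the minima on both sides kept as optimised at B3LYP-D3(BJ)/def2-SVP, the barrier in electronic energy above the separated molecules in the gas phase comes to 6.0 kcal/mol at B3LYP-D3(BJ)/def2-SVP, 7.6 kcal/mol at B3LYP-D3(BJ)/def2-TZVP, 8.6 kcal/mol at ωB97X-D/6-311+G(d,p), 8.1 kcal/mol at ωB97X-D/def2-SVP and 7.7 kcal/mol at ωB97M-V/def2-TZVP. The level of the geometry serves as the reference for three shifts. The first of these keeps its functional: going from B3LYP-D3(BJ)/def2-SVP to B3LYP-D3(BJ)/def2-TZVP//B3LYP-D3(BJ)/def2-SVP, in electronic energy in the gas phase, raises the barrier, counted from the separated molecules, by 1.6 kcal/mol. The second keeps its basis set: going from B3LYP-D3(BJ)/def2-SVP to ωB97X-D/def2-SVP//B3LYP-D3(BJ)/def2-SVP, in electronic energy in the gas phase, raises the barrier, counted from the separated molecules, by 2.1 kcal/mol. The third replaces both: going from B3LYP-D3(BJ)/def2-SVP to ωB97X-D/6-311+G(d,p)//B3LYP-D3(BJ)/def2-SVP, in electronic energy in the gas phase, raises the barrier, counted from the separated molecules, by 2.6 kcal/mol.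

Last comes the medium, with two continuum models for each of two solvents. For the first solvent, going from the gas phase to a conductor-like polarizable continuum model of acetonitrile at B3LYP-D3(BJ)/def2-SVP, in electronic energy, raises the barrier, counted from the separated molecules, by 3.1 kcal/mol, and going from the gas phase to the SMD (solvation model based on density) continuum model of acetonitrile at B3LYP-D3(BJ)/def2-SVP, in electronic energy, raises the barrier, counted from the separated molecules, by 4.4 kcal/mol. For the second, going from the gas phase to a conductor-like polarizable continuum model of toluene at B3LYP-D3(BJ)/def2-SVP, in electronic energy, raises the barrier, counted from the separated molecules, by 1.7 kcal/mol, and going from the gas phase to the SMD (solvation model based on density) continuum model of toluene at B3LYP-D3(BJ)/def2-SVP, in electronic energy, raises the barrier, counted from the separated molecules, by 3.4 kcal/mol.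

Where does the step lead? The step has a reaction energy in electronic energy between the minima at the two ends of the path at ωB97M-V/def2-TZVP//B3LYP-D3(BJ)/def2-SVP in the gas phase that comes to -66.8 kcal/mol. It also has a reaction energy in electronic energy between the minima at the two ends of the path at B3LYP-D3(BJ)/def2-SVP in the gas phase that comes to -60.9 kcal/mol.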